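Which bonds have to be made and broken in `N#C[C:11]1=[C:6](C#N)[C@@:2]2(c3c(F)c(F)c(F)c(F)c3F)[CH:4]=[CH:8][C@@H:9]1[CH2:3][CH2:10]2>>N#C[c:11]1[c:6](C#N)[c:2](-c2c(F)c(F)c(F)c(F)c2F)[cH:4][cH:8][cH:9]1.[CH2:3]=[CH2:10]`, and what becomes of C2-C10 and C9-C3? As drawn, from left to right, this step is a retro-Diels-Alder loss of an alkene from a bicyclooctadiene to an arene.

C2-C10 and C9-C3 break. No bond in the drawing joins two atoms that were apart.

What does the reactant look like around these bonds? It is a bicyclic carbon skeleton with C2 and C9 as its bridgeheads. Three bridges link them: C6 and C11, joined by a double bond; C4 and C8, joined by a double bond; and C10 and C3, a pair of methylene groups joined by a single bond.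

What sits at the reacting atoms? C2 carries a pentafluorophenyl group and C9 a hydrogen. C6 and C11 each carry a cyano group, and C4 and C8 each carry a hydrogen.

What do the atoms make in the products? C2, C6, C11, C9, C8 and C4 make up a six-membered ring in the reactant, and this ring is the arene ring of the larger product. There the pentafluorophenyl group on C2 stands next to the cyano group on C6.

What leaves the ring? C3-C10 rises to a double bond, and this pair of carbons departs as ethene.

Nothing was optimised in a solvent model: the gas-phase geometries are kept, and the energy in such a model is computed on them as they are; the level is B3LYP-D3(BJ)/def2-SVP throughout, and the kind of energy is electronic; the zero of every barrier is the reactant at its lowest located minimum. For this step a barrier of 28.6 kcal/mol in the gas phase stands beside one of 27.8 kcal/mol in a conductor-like polarizable continuum model of acetonitrile: a change of -0.8 kcal/mol. Across the 158 steps counted in this class, the shift of the barrier has -0.7 kcal/mol as its median and -1.2 kcal/mol to -0.1 kcal/mol as the span of eight in ten; this step is one of the counted; it lies within that span. If a further step of this class is in question, to get the barrier in the conductor-like model of acetonitrile, take 0.7 kcal/mol off the one in the gas phase; the margin that goes with the estimate is 0.6 kcal/mol, the farthest that the span runs from its median; such a margin leaves the continuum model's own error aside; more than half of the median shift is margin here (0.6 kcal/mol of 0.7 kcal/mol): the direction carries to a further step, the size much less so. With this step's own numbers the rule reads 28.6 kcal/mol less 0.7 kcal/mol, or 27.9 kcal/mol, and the calculation in the conductor-like model of acetonitrile has 27.8 kcal/mol; the two lie 0.1 kcal/mol apart, inside the margin; had nothing been taken off, 0.8 kcal/mol would lie between the two. B3LYP-D3(BJ)/def2-SVP puts this step's gas-phase barrier too low: on the same geometries ωB97M-V/def2-TZVP gives 36.2 kcal/mol.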